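What the forecaster could see: the two structures, the bonds that change, the level and the medium. What it could not see: any number from the calculation. The step as drawn, so I can reread it cold: `C[Se:4]c1ccc(C#N)cc1.[CH2:6]1[O:1][O:5]1>>C[Se@:4](c1ccc(C#N)cc1)=[O:1].[CH2:6]=[O:5]`. As drawn, from left to right, this step is an oxidation of a selenide to the selenoxide by a dioxirane. Partner A is `C[Se:4]c1ccc(C#N)cc1`, which bears Se4, and partner B is `[CH2:6]1[O:1][O:5]1`, which bears O1, O5 and C6.

Reading the drawing. Partner B is a three-membered ring of one carbon and two oxygens. Partner A has a selenium atom carrying a methyl group and an aryl ring, and that ring bears a cyano group para to the selenium. Se4-O1 forms, while O1-O5 and O1-C6 break. O5-C6 rises to a double bond, which gives the second product.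

Now the forecast, kept short. The forecaster pictured the lone pair on Se4 attacking O1. The forecaster reasoned that a large and polarisable selenium would make that lone pair a good nucleophile toward the weak oxygen-oxygen bond. The forecaster thought the methyl group would supply some electron density. The forecaster reasoned that the para cyano group would make the lone pair less available and push the barrier up. The forecaster expected the opening of the ring and the new bonds to make the step strongly exothermic, so the transition state should sit early. The forecaster guessed one figure for the barrier from these points. In an early transition state Se4-O1 should still be long, and the oxygen-oxygen bond should be only partly broken. The forecaster thought O1-C6 would break last, so it should be stretched only slightly beyond its ring value. The forecaster then guessed a length for Se4-O1 and one for O1-C6.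

On to the calculation. The saddle point carries a single imaginary frequency of 178i cm-1, and the path runs in one stage. In that mode, of the stretching of the three forming and breaking bonds in the imaginary mode, Se4-O1 makes up 62%. For the oxygen-oxygen bond, of the stretching of the three forming and breaking bonds in the imaginary mode, O1-O5 makes up 36%. The ring bond to carbon is the third entry: of the stretching of the three forming and breaking bonds in the imaginary mode, O1-C6 makes up 1%.

Convention for these notes: what follows is electronic energy at PBE0-D3(BJ)/def2-TZVP on geometries from B3LYP-D3(BJ)/def2-SVP in the gas phase, with each barrier counted from the complex of the two partners, wherever nothing else is named. Over the whole path the calculation has a reaction energy of -35.5 kcal/mol in electronic energy between the minima at the two ends of the path at PBE0-D3(BJ)/def2-TZVP//B3LYP-D3(BJ)/def2-SVP in the gas phase. How high is the climb? The saddle point stands at a 9.2 kcal/mol barrier in electronic energy above the complex of the two partners at PBE0-D3(BJ)/def2-TZVP//B3LYP-D3(BJ)/def2-SVP in the gas phase. The blind forecast of 11.0 kcal/mol for the barrier in electronic energy above the complex of the two partners at PBE0-D3(BJ)/def2-TZVP//B3LYP-D3(BJ)/def2-SVP in the gas phase came out 1.8 kcal/mol too high, which counts as a hit.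

Which partner pays for reaching that point? The electronic distortion energy of partner B at B3LYP-D3(BJ)/def2-SVP in the gas phase, 17.1 kcal/mol, is larger than that of partner A, 2.0 kcal/mol. Set against those costs stands an electronic interaction energy of -20.1 kcal/mol between the two distorted partners at the transition state at B3LYP-D3(BJ)/def2-SVP in the gas phase. On the frontier orbitals, the gap from the HOMO of partner A to the LUMO of partner B at B3LYP-D3(BJ)/def2-SVP, 5.4 eV, is smaller than the gap from the HOMO of partner B to the LUMO of partner A at B3LYP-D3(BJ)/def2-SVP, 6.0 eV.

Next, the geometry, one bond at a time. The bond being made ends the path with an Se4-O1 distance of 1.66 Å at the product end of the path. The saddle point has an Se4-O1 distance of 2.32 Å at the transition state. The forecast of 2.25 Å for Se4-O1 came out 0.07 Å too short, which counts as a hit. The oxygen-oxygen bond starts with an O1-O5 distance of 1.49 Å at the reactant end of the path and reaches an O1-O5 distance of 1.80 Å at the transition state. The ring bond to carbon starts with an O1-C6 distance of 1.38 Å at the reactant end of the path, and the optimised saddle point has an O1-C6 distance of 1.40 Å at the transition state. The forecast of 1.48 Å for O1-C6 came out 0.08 Å too long, which counts as a hit.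

Then the electrons. The bond orders are of Wiberg's kind, in the IAO basis and the charges are IAO charges, at B3LYP-D3(BJ)/def2-SVP. Between the two molecules, partner A has given up 0.38 e of charge at the transition state, and partner B has taken up 0.38 e of charge at the transition state. On the selenium, the two ends of this comparison are a charge of 0.22 e on Se4 at the reactant end of the path and a charge of 0.46 e on Se4 at the transition state. The transferred oxygen shows a charge of -0.23 e on O1 at the reactant end of the path and a charge of -0.37 e on O1 at the transition state.

How far has each bond come? The saddle point holds a bond order of 0.36 for Se4-O1, a bond order of 0.59 for O1-O5 and a bond order of 0.92 for O1-C6. In terms of progress, Se4-O1 has made 30% of its change in bond order, and O1-O5 has made 41% of its change in bond order. For the third bond, O1-C6 has made 4% of its change in bond order. Along the path O1-C6 lags behind O1-O5. Across the set, the three forming and breaking bonds have made 25% of their change in bond order on average at the transition state. The blind forecast that the transition state would be early holds: the transition state is early.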